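`[CH:7]#[N+:6][NH-:3].C=CC[CH:1]=[CH2:9]`

Bonds to make, C7-C1 and N3-C9, and bonds to take down in order, C7-N6 and C1-C9, all read off this drawing: `[CH:7]#[N+:6][NH-:3].C=CC[CH:1]=[CH2:9]>>C=CC[C@@H:1]1[CH:7]=[N:6][NH:3][CH2:9]1`. The step drawn here, read from left to right, is a 1,3-dipolar cycloaddition of a nitrile imine to an alkene.

The nitrile imine `[CH:7]#[N+:6][NH-:3]` is a chain of three heavy atoms, C7, N6 and N3. C7 is a carbon with one hydrogen, triple-bonded to N6. N6 carries the formal positive charge and is singly bonded to N3. N3 carries the formal negative charge and one hydrogen. The two ends of this chain bear hydrogen and nothing else.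

The alkene partner `C=CC[CH:1]=[CH2:9]` is a diene, with two carbon-carbon double bonds held apart by one methylene carbon. The reacting double bond is C1-C9. C9 is a methylene end with two hydrogens. C1 has one hydrogen and an allyl group, and the double bond of that group has no label and is drawn unchanged on the product side.

C7 bonds to C1, the carbon with the allyl group, and N3 bonds to C9, the unsubstituted end. At the saddle point the reacting atoms C1, C7, N6, N3 and C9 form a ring of five atoms. In the same step C7-N6 drops to a double bond and C1-C9 drops to a single bond. No bond is drawn as breaking.

The product `C=CC[C@@H:1]1[CH:7]=[N:6][NH:3][CH2:9]1` has a new ring of five atoms and no formal charges. C1 now bears hydrogen, the allyl group, C7 and C9, and it is a stereocentre, drawn with one configuration. N3 now bears its hydrogen and C9.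

Barriers from the separated molecules, in electronic energy, in the gas phase, on geometries optimised at B3LYP-D3(BJ)/def2-SVP. +2.0 kcal/mol: by so much this step's barrier moves from B3LYP-D3(BJ)/def2-SVP, 5.7 kcal/mol, to B3LYP-D3(BJ)/def2-TZVP, 7.7 kcal/mol. In its class, 173 steps computed alike, the same change comes to +2.6 kcal/mol in the median and to between +2.1 kcal/mol and +3.9 kcal/mol in eight of ten: this step lies under the lower end of that span. In eight of ten or more of these steps the class's median, added to the barrier at B3LYP-D3(BJ)/def2-SVP, gave the barrier at B3LYP-D3(BJ)/def2-TZVP to within 1.3 kcal/mol: on a next step of the class computed alike allow for that much. On this step itself 5.7 kcal/mol with the median added gives 8.3 kcal/mol, 0.6 kcal/mol from the 7.7 kcal/mol at B3LYP-D3(BJ)/def2-TZVP: within that allowance; that allowance is the span's longer side: a step can lie beyond the nearer end of the span and within the allowance; without the median added the miss is 2.0 kcal/mol; this step is one of the 173 steps counted.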